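Exam question: for the step `COc1ccc([C:7]2=[CH:4][C:9](=[O:3])[C:1](=[O:5])[N:10]2C)cc1>>COc1ccc(/[C:7]([CH:4]=[C:9]=[O:3])=[N:10]\C)cc1.[C-:1]#[O+:5]`, how high is the barrier and what does the transition state look like?

The forecaster pictured C1 as a carbonyl carbon wedged between N10 and C9, and it reasoned that the ring would unfold into an open chain once both bonds to C1 were cleaved.

As drawn, the five-membered ring runs from N10 through C1, C9, C4 and C7 back to N10. A methyl group stands on N10 and a para-methoxyphenyl group on C7, while O5 is the carbonyl oxygen on C1 and O3 the carbonyl oxygen on C9. The bonds that must break are N10-C1 and C1-C9. On the way to the drawn product, N10-C7 rises to a double bond, C9-C4 rises to a double bond and C4-C7 drops to a single bond, and C1 leaves with O5 as a separate molecule. As drawn, from left to right, this step is a loss of carbon monoxide from a pyrrole-2,3-dione to an imidoylketene.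

The forecaster judged that the two breaking bonds would be unequal. It expected the bond between the two adjacent carbonyl carbons to be weak and electron-poor. The forecaster thought of N10-C1 as an amide bond stabilised by donation from the nitrogen lone pair, and it expected that donation to persist as the bond stretched. It expected C1-C9 to be stretched much further toward rupture than N10-C1 at the transition state. The forecaster argued that the conjugated dione of the reactant would need heating to come apart. The forecaster judged that one bond nearly broken and another moderately lengthened would make a central transition state overall.

Turning to the energies, unless something else is named, an energy here is a free energy (low modes after Grimme, 1 M) at ωB97M-V/def2-TZVP on geometries from B3LYP-D3(BJ)/def2-SVP in the gas phase, and a barrier is counted from the minimum at the reactant end of the path. The step as a whole has a reaction energy of 23.1 kcal/mol in free energy (low modes after Grimme, 1 M) between the minima at the two ends of the path at ωB97M-V/def2-TZVP//B3LYP-D3(BJ)/def2-SVP in the gas phase. The calculation gives a 39.3 kcal/mol barrier in free energy (low modes after Grimme, 1 M) above the minimum at the reactant end of the path at ωB97M-V/def2-TZVP//B3LYP-D3(BJ)/def2-SVP in the gas phase. The blind forecast of 33.0 kcal/mol for the barrier in free energy (low modes after Grimme, 1 M) above the minimum at the reactant end of the path at ωB97M-V/def2-TZVP//B3LYP-D3(BJ)/def2-SVP in the gas phase lies 6.3 kcal/mol under the calculated value.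

Next come the two bonds to the leaving carbon. The optimised structures have N10-C1 at 1.40 Å at the reactant end of the path and N10-C1 at 2.08 Å at the transition state. The forecast of 1.62 Å for N10-C1 is 0.46 Å shorter than the calculated value. Between the two carbonyl carbons the geometry shows C1-C9 at 1.57 Å at the reactant end of the path and C1-C9 at 2.32 Å at the transition state. The forecast of 2.15 Å for C1-C9 is 0.17 Å shorter than the calculated value.

The bond orders are of Wiberg's kind, in the IAO basis and the charges are IAO charges, at B3LYP-D3(BJ)/def2-SVP. The two breaking bonds show N10-C1 with a bond order of 0.33 at the transition state and C1-C9 with a bond order of 0.21. In the chain left behind, the same structure has N10-C7 with a bond order of 1.66, C9-C4 with a bond order of 1.53 and C4-C7 with a bond order of 1.14. The two carbon-oxygen bonds show C9-O3 with a bond order of 2.00 and C1-O5 with a bond order of 2.31.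

Among the charges, the leaving carbon pairs C1 with a charge of 0.37 e at the reactant end of the path with C1 with a charge of 0.16 e at the transition state. Its carbon neighbour pairs C9 with a charge of 0.30 e at the reactant end of the path with C9 with a charge of 0.44 e at the transition state. Its nitrogen neighbour pairs N10 with a charge of -0.17 e at the reactant end of the path with N10 with a charge of -0.24 e at the transition state.

Along the path the bonds change in one stage. How far have the breaking bonds come at the saddle point? N10-C1 stands at 73% of its change in bond order at the transition state, and C1-C9 stands at 75% of its change in bond order. On average the two breaking bonds stand at 74% of their change in bond order. The blind forecast that the transition state would be central does not hold: this is a late transition state.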